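We begin at the board with the frontier orbitals of our two molecules: partner A is `[O-:9][N+:4]#[C:8]c1cccs1`, which bears N4, C8 and O9, and partner B is `C/[CH:5]=[CH:2]\C=O`, which bears C2 and C5. The calculation places the HOMO of partner A at -6.3 eV at B3LYP-D3(BJ)/def2-SVP and the LUMO of partner A at -1.7 eV at B3LYP-D3(BJ)/def2-SVP. For partner B we write down the HOMO of partner B at -6.9 eV at B3LYP-D3(BJ)/def2-SVP and the LUMO of partner B at -1.9 eV at B3LYP-D3(BJ)/def2-SVP. Pairing the orbitals across the two partners, the gap from the HOMO of partner B to the LUMO of partner A at B3LYP-D3(BJ)/def2-SVP, 5.2 eV, is larger than the gap from the HOMO of partner A to the LUMO of partner B at B3LYP-D3(BJ)/def2-SVP, 4.5 eV.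

The step as drawn is `c1csc([C:8]#[N+:4][O-:9])c1.C/[CH:5]=[CH:2]\C=O>>C[C@H:5]1[C:8](c2cccs2)=[N:4][O:9][C@H:2]1C=O`. The step drawn here, read from left to right, is a 1,3-dipolar cycloaddition of a nitrile oxide to an alkene.

Now we read the structures. C8 carries the thiophene ring, C5 a methyl group and C2 an aldehyde group. The new bonds are C8-C5 and O9-C2, and they close a five-membered ring through N4. C5-C2 drops to a single bond, and C8-N4 is drawn triple on the left and double on the right. Two questions stand open: how long are the new bonds at the saddle point, and which of them moves first?

The optimised structure has C8-C5 at 2.12 Å and O9-C2 at 2.35 Å at the transition state. In the product we find C8-C5 at 1.52 Å at the product end of the path and O9-C2 at 1.44 Å. Along the path C8-C5 changes before O9-C2, and the path runs in one stage.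

How far have these bonds come? By bond order is meant the Wiberg bond order in the IAO basis, by charge the IAO charge, at B3LYP-D3(BJ)/def2-SVP. At the saddle point we have C8-C5 with a bond order of 0.35 at the transition state and O9-C2 with a bond order of 0.20. The two forming bonds have made 28% of their change in bond order on average, and the saddle point is early.

Which partner gives electrons there? We find a net charge of 0.01 e on partner A at the transition state and a net charge of -0.01 e on partner B at the transition state.

Next come the energies. Energies are given in electronic energy at ωB97M-V/def2-TZVP//B3LYP-D3(BJ)/def2-SVP in the gas phase and a barrier is counted from the complex of the two partners, unless something else is named. What does it cost to bend each partner into shape? The electronic distortion energy of partner B at B3LYP-D3(BJ)/def2-SVP in the gas phase, 5.6 kcal/mol, is smaller than that of partner A, 19.3 kcal/mol. Once bent, the two partners meet with an electronic interaction energy of -17.1 kcal/mol between the two distorted partners at the transition state at B3LYP-D3(BJ)/def2-SVP in the gas phase.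

How high is the climb? The calculation gives a barrier of 18.4 kcal/mol in electronic energy above the complex of the two partners at ωB97M-V/def2-TZVP//B3LYP-D3(BJ)/def2-SVP in the gas phase. And where does the step end? The path closes with a -40.4 kcal/mol reaction energy in electronic energy between the minima at the two ends of the path at ωB97M-V/def2-TZVP//B3LYP-D3(BJ)/def2-SVP in the gas phase.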